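I start with the drawing: `c1ccc([C:9]#[N+:3][S-:1])cc1.Cl[C:5]#[CH:2]>>Cl[c:5]1[c:9](-c2ccccc2)[n:3][s:1][cH:2]1`. A phenyl ring sits on C9, and C9 is bonded to N3. N3 carries the formal positive charge. S1 stands at the end of the chain with the formal negative charge. On the other partner, a chlorine sits on C5 and a hydrogen sits on C2. I count two new bonds: C9-C5 forms and S1-C2 forms. The product has a five-membered ring with five different atoms in sequence, and it keeps both the phenyl ring and the chlorine.

As drawn, from left to right, this step is a 1,3-dipolar cycloaddition of a nitrile sulfide to an alkyne.

Now I ask how high the climb is. The forecaster reasoned that the sulfur end would be large and soft and only weakly held to nitrogen. It reasoned that the frontier orbitals of dipole and alkyne would lie close in energy. It expected the chlorine to make the alkyne a good match for the sulfur end. It also expected the phenyl group to stabilise the dipole and to add slightly to the climb. For the overall energy change, the forecaster reasoned that two pi bonds would become two sigma bonds. It expected an unstable, charge-separated dipole to end up as an aromatic ring.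

I fix the convention before I touch a number. Unless something else is named, an energy here is an electronic energy at ωB97M-V/def2-TZVP on geometries from B3LYP-D3(BJ)/def2-SVP in the gas phase and a barrier is counted from the separated molecules.

I begin with the bare saddle point. The calculation finds a 12.4 kcal/mol barrier above the separated molecules, in electronic energy at ωB97M-V/def2-TZVP//B3LYP-D3(BJ)/def2-SVP in the gas phase. On that height: the blind forecast of 11.0 kcal/mol for the barrier in electronic energy above the separated molecules at ωB97M-V/def2-TZVP//B3LYP-D3(BJ)/def2-SVP in the gas phase was 1.4 kcal/mol too low, which counts as a hit.

I keep going, one correction at a time. Here I have a 12.7 kcal/mol barrier above the separated molecules, in electronic energy with zero-point energy at ωB97M-V/def2-TZVP//B3LYP-D3(BJ)/def2-SVP in the gas phase. My next stop comes with a 12.3 kcal/mol barrier above the separated molecules, in enthalpy at ωB97M-V/def2-TZVP//B3LYP-D3(BJ)/def2-SVP in the gas phase.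

I now read a 22.8 kcal/mol barrier above the separated molecules, in free energy (harmonic, 1 atm) at ωB97M-V/def2-TZVP//B3LYP-D3(BJ)/def2-SVP in the gas phase. Going from electronic energy to free energy (harmonic, 1 atm) at B3LYP-D3(BJ)/def2-SVP in the gas phase raises the barrier, counted from the separated molecules, by 10.4 kcal/mol.

The soft vibrations need a second look. The treatment after Grimme gives each vibration an entropy between that of a harmonic oscillator and that of a free rotor, the softer the vibration the closer to the rotor, while zero-point energy and enthalpy stay harmonic. That treatment brings me to a 23.5 kcal/mol barrier above the separated molecules, in free energy (low modes after Grimme, 1 atm) at ωB97M-V/def2-TZVP//B3LYP-D3(BJ)/def2-SVP in the gas phase.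

One choice remains, the standard state. With harmonic modes I get a 20.9 kcal/mol barrier above the separated molecules, in free energy (harmonic, 1 M) at ωB97M-V/def2-TZVP//B3LYP-D3(BJ)/def2-SVP in the gas phase. With the Grimme treatment I land on a 21.6 kcal/mol barrier above the separated molecules, in free energy (low modes after Grimme, 1 M) at ωB97M-V/def2-TZVP//B3LYP-D3(BJ)/def2-SVP in the gas phase.

Now I look at where the step leads. The path ends with a -84.8 kcal/mol reaction energy between the minima at the two ends of the path, in electronic energy at ωB97M-V/def2-TZVP//B3LYP-D3(BJ)/def2-SVP in the gas phase. The geometry level gives a -76.6 kcal/mol reaction energy between the minima at the two ends of the path, in electronic energy at B3LYP-D3(BJ)/def2-SVP in the gas phase. I also note a -90.2 kcal/mol reaction energy between the separate, relaxed molecules of the two sides, in electronic energy at ωB97M-V/def2-TZVP//B3LYP-D3(BJ)/def2-SVP in the gas phase. The blind forecast of -62.0 kcal/mol for the reaction energy in electronic energy between the separate, relaxed molecules of the two sides at ωB97M-V/def2-TZVP//B3LYP-D3(BJ)/def2-SVP in the gas phase was 28.2 kcal/mol too high.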